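The reactant `CO[C:4]([O:9][CH2:3][C:7](COC(C)=O)=[CH2:6])=[CH2:5]` has two carbon-carbon double bonds linked through O9 and C3. C4 carries a methoxy group and the oxygen O9, and it holds the methylene carbon C5 by its double bond. O9 is bonded to the methylene carbon C3, and C3 to C7. C7 carries an acetoxymethyl group and holds the second methylene carbon, C6, by its double bond. Both substituents stand on inner atoms of the chain C5, C4, O9, C3, C7, C6, and the end atoms C5 and C6 bear hydrogens alone.

Read along that chain, the reaction `CO[C:4]([O:9][CH2:3][C:7](COC(C)=O)=[CH2:6])=[CH2:5]>>CO[C:4](=[O:9])[CH2:5][CH2:6][C:7](COC(C)=O)=[CH2:3]` is a single reorganisation: C5-C6 forms and O9-C3 breaks in the same step, C4-O9 rises to a double bond, C3-C7 rises to a double bond, C5-C4 drops to a single bond and C7-C6 drops to a single bond. The product `[CH2:3]=[C:7]([CH2:6][CH2:5][C:4](=[O:9])OC)COC(C)=O` is a methyl ester at C4, and C3 is now the methylene end of the double bond on C7. Both paths make and break these same bonds, and the reacting atoms form a ring of six atoms at the transition state of each. The fork lies in the name of that shape: one path goes through a chair, the other through a boat.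

From the structures, the forecaster expected that the chair path would have the lower barrier. The forecaster reasoned that a chair would stage the two partial bonds in a staggered arrangement. It reasoned that a boat would force eclipsing interactions and poor overlap between the termini. The forecaster argued that the methoxy group on C4 and the acetoxymethyl group on C7 would leave this order in place, since neither would occupy a terminal position. The methoxy group was thought to lower both barriers roughly equally. The gap was expected to have the size of an open-chain system in which only the intrinsic preference of the cyclic array would matter.

Energies are given in electronic energy at ωB97M-V/def2-TZVP//B3LYP-D3(BJ)/def2-SVP in the gas phase, unless something else is named, and a barrier is counted from the reactant at its lowest located minimum. On the order of the two paths, the blind forecast that the chair path would have the lower barrier holds: the barrier in electronic energy above the reactant at its lowest located minimum at ωB97M-V/def2-TZVP//B3LYP-D3(BJ)/def2-SVP in the gas phase on the chair path, 23.9 kcal/mol, is lower than that on the boat path, 27.1 kcal/mol. The blind forecast of 5.5 kcal/mol for the gap by which the chair path would lie below the other, both barriers taken in electronic energy above the reactant at its lowest located minimum at ωB97M-V/def2-TZVP//B3LYP-D3(BJ)/def2-SVP in the gas phase, came out 2.3 kcal/mol too large. The barrier in electronic energy above the reactant at its lowest located minimum at ωB97M-V/def2-TZVP//B3LYP-D3(BJ)/def2-SVP in the gas phase of the boat path lies 3.2 kcal/mol above that of the chair path, and the chair path is favoured over the boat path, of the paths computed.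

The two transition states can now be compared atom by atom. The bond orders are of Wiberg's kind, in the IAO basis and the charges are IAO charges, at B3LYP-D3(BJ)/def2-SVP. The chair ring has C5-C6 at 2.43 Å and O9-C3 at 1.84 Å at the chair transition state. The boat ring has C5-C6 at 2.48 Å and O9-C3 at 1.83 Å at the boat transition state. As for the position along the path, the transition state is early in both paths. Within each ring the two changing bonds can be set against each other: O9-C3 is further along than C5-C6 at the chair transition state, and O9-C3 is further along than C5-C6 at the boat transition state. The two paths are about the same in the O9-C3 distance, the charge on O9, the charge on C3 and the charge on C6, all at the transition state.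

Attention turns to the forming bond and the methylene carbon at its end. C5-C6 at the chair transition state, 2.43 Å, is shorter than that bond at the boat transition state, 2.48 Å. The charge on C5 at the chair transition state, -0.35 e, is more positive than that at the boat transition state, -0.39 e.

Beyond the transition states both paths reach the same product, and the reaction energy in electronic energy between the separate, relaxed molecules of the two sides at ωB97M-V/def2-TZVP//B3LYP-D3(BJ)/def2-SVP in the gas phase on the chair path, -37.4 kcal/mol, and that on the boat path, -37.7 kcal/mol, are about the same. The barriers can also be read with the method used for the geometries, and there the barrier in electronic energy above the reactant at its lowest located minimum at B3LYP-D3(BJ)/def2-SVP in the gas phase on the chair path, 18.9 kcal/mol, is lower than that on the boat path, 21.3 kcal/mol.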